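How high is the barrier for `[O-:9][c:8]1noc(Nc2cc(Br)cc(Br)c2)c1C#N.[CH2:2](C=C)[Br:4]>>Brc1cc(cc(Br)c1)Nc1c([c:8]([O:9][CH2:2]C=C)no1)C#N.[Br-:4]`, where the substrate meets the allyl bromide, and how long are the changing bonds at the saddle point?

On seeing these structures, the forecaster pictured O9 attacking C2 from the side opposite Br4. Let us read the drawing alongside that thought. In the substrate, O9 bears the negative charge and is bonded to C8 of a five-membered ring. A cyano group stands on the next ring carbon. In the allyl bromide, C2 carries Br4 and is bonded to the vinyl group. O9-C2 forms and C2-Br4 breaks.

Now go through the forecaster's thinking on the height, one thought at a time. The forecaster reasoned that a bare anion would normally meet a small barrier. It reasoned that this anion was heavily stabilized. The forecaster mistakenly argued that the charge would spread over the ring and above all into the cyano group; in fact resonance shares it between O9 and the ring nitrogen and does not carry it into the cyano group. The forecaster thought the dibromophenyl amino group would add inductive help. In the forecaster's view, O9 would therefore be a weak nucleophile. The forecaster also expected a modest driving force, with bromide a stable anion too and the spread of charge lost on alkylation. All of that should raise the barrier. The vinyl group should work the other way. The forecaster argued that its pi system would overlap with the orbital at C2 in the transition state and would lower the barrier. The forecaster assumed little entropy change on reaching the transition state, so the free energy barrier should be close to the electronic one. The forecaster inferred its figure for the barrier from that balance.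

For the geometry, the forecaster reasoned that a weak nucleophile and a small driving force would give a transition state between central and slightly late. It guessed from this how far C2-Br4 would stretch and how close O9 would come to C2.

As drawn, the step is a substitution of halide by an aryloxide.

OrbMol v2 (a neural network potential) supplied both geometries and energies.

Gas-phase free energy (Grimme's treatment of low modes, at 298 K and 1 atm) is meant, counted from the partners' complex, except where stated.

Now take the height: this step has a barrier that comes to 16.8 kcal/mol. The blind guess of 17.0 kcal/mol for the barrier lies 0.2 kcal/mol over the calculated value. The path started from a single initial conformer.

Next, the bonds. Charges and Wiberg bond orders were computed with GFN2-xTB. The transition state shows an O9-C2 bond order of 0.31 in the transition structure and a C2-Br4 bond order of 0.46, with a C8-O9 bond order of 1.39 beside them. Look at the two partners as well: the substrate has given up charge at the saddle point, and the allyl bromide has taken up charge at the saddle point.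

Now the lengths you asked about. The bond to bromine appears as C2-Br4 measuring 1.98 Å at the reactant end of the path and C2-Br4 measuring 2.52 Å in the transition state. The guess of 2.40 Å for C2-Br4 is 0.12 Å shorter than the calculated value. For the bond to oxygen, the calculation gives O9-C2 measuring 1.46 Å in the path's last minimum and O9-C2 measuring 2.02 Å in the transition structure. The guess of 1.97 Å for O9-C2 is 0.05 Å shorter than the calculated value. The potential imitates ωB97M-V with def2-TZVPD.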